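How high is the barrier for `O=[N+]([O-])c1cccc([C:8]2=[C:6](C(F)(F)F)[CH2:9][S:1](=O)(=O)[CH2:5]2)c1>>O=[N+]([O-])c1cccc([C:8]([C:6](C(F)(F)F)=[CH2:9])=[CH2:5])c1.O=[S:1]=O`, and how much does that number depend on the level of theory?

Start with the bonds. Two bonds have to break: C9-S1 and C5-S1. Both belong to the sulfur atom S1, which carries two oxygens and is part of a five-membered ring with C9, C6, C8 and C5. C9-C6 rises to a double bond, and C8-C5 rises to a double bond. C6-C8, the double bond of the ring, drops to a single bond. The trifluoromethyl group stays on C6 and the nitrophenyl ring stays on C8. S1 leaves with its two oxygens as sulfur dioxide, and an open chain of four carbons remains: C9, C6, C8 and C5.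

As drawn, from left to right, this step is a cheletropic loss of sulfur dioxide from a 3-sulfolene to a diene.

Your question has two parts, then. How high does the saddle point of this step stand? And how far does that number differ from one level to the next? Both parts begin with where the structures came from. The saddle point and the minima on both sides were optimised at B3LYP-D3(BJ)/def2-SVP. Each other level is a single point on those structures, with the atoms left where that optimisation placed them. Throughout, the level is B3LYP-D3(BJ)/def2-SVP in the gas phase and the energies are given in electronic energy, unless something else is named; a barrier is counted from the reactant at its lowest located minimum.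

Take the shifts before the barriers. For the level that swaps the functional and holds the basis set, going from B3LYP-D3(BJ)/def2-SVP to PBE0-D3(BJ)/def2-SVP//B3LYP-D3(BJ)/def2-SVP, in electronic energy in the gas phase, raises the barrier, counted from the reactant at its lowest located minimum, by 7.6 kcal/mol. For the level that then swaps the basis set as well, going from B3LYP-D3(BJ)/def2-SVP to PBE0-D3(BJ)/def2-TZVP//B3LYP-D3(BJ)/def2-SVP, in electronic energy in the gas phase, raises the barrier, counted from the reactant at its lowest located minimum, by 13.8 kcal/mol. For the level with that same basis set and another functional, going from B3LYP-D3(BJ)/def2-SVP to ωB97M-V/def2-TZVP//B3LYP-D3(BJ)/def2-SVP, in electronic energy in the gas phase, raises the barrier, counted from the reactant at its lowest located minimum, by 14.1 kcal/mol.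

So what are the barriers themselves? In the calculation, keeping the structures of the saddle point and of the minima on both sides as B3LYP-D3(BJ)/def2-SVP gave them, the barrier in electronic energy above the reactant at its lowest located minimum in the gas phase is 19.7 kcal/mol at B3LYP-D3(BJ)/def2-SVP, 27.3 kcal/mol at PBE0-D3(BJ)/def2-SVP, 33.5 kcal/mol at PBE0-D3(BJ)/def2-TZVP and 33.8 kcal/mol at ωB97M-V/def2-TZVP.

What about the end of the step, with the two product molecules apart? Each of these four levels gives its own reaction energy for `O=[N+]([O-])c1cccc(C2=C(C(F)(F)F)CS(=O)(=O)C2)c1` going to `C=C(C(=C)C(F)(F)F)c1cccc([N+](=O)[O-])c1` and `O=S=O`. The step starts this list with a 7.2 kcal/mol reaction energy in electronic energy between the separate, relaxed molecules of the two sides at B3LYP-D3(BJ)/def2-SVP in the gas phase. Next comes an 18.5 kcal/mol reaction energy in electronic energy between the separate, relaxed molecules of the two sides at PBE0-D3(BJ)/def2-SVP//B3LYP-D3(BJ)/def2-SVP in the gas phase. Then comes a 24.1 kcal/mol reaction energy in electronic energy between the separate, relaxed molecules of the two sides at PBE0-D3(BJ)/def2-TZVP//B3LYP-D3(BJ)/def2-SVP in the gas phase. The last of the four is a 15.7 kcal/mol reaction energy in electronic energy between the separate, relaxed molecules of the two sides at ωB97M-V/def2-TZVP//B3LYP-D3(BJ)/def2-SVP in the gas phase.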